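`C[C:9]1=[CH:7][CH:4]=[CH:2][C@H:3]1[Si:5](C)(C)C>>C[C:9]1=[CH:3][C@H:2]([Si:5](C)(C)C)[CH:4]=[CH:7]1`

`C[Si:5](C)(C)[C@H:3]1[CH:2]=[CH:4][CH:7]=[C:9]1c1ccco1>>C[Si:5](C)(C)[C@@H:2]1[CH:3]=[C:9](c2ccco2)[CH:7]=[CH:4]1`

Taken from left to right as drawn, the one reaction is a [1,5]-sigmatropic shift of a silyl group around a cyclopentadiene ring and so is the other.

One change separates the two structures: the group on C9 is a methyl group in the methyl member and a 2-furyl group, joined through one of its ring carbons, in the 2-furyl member. On the left-hand side of each member stands a cyclopentadiene ring with the trimethylsilyl group on C3. On the right-hand side stands a cyclopentadiene ring with that group on C2. The changes are the same in both members. Si5-C2 is a new bond, and Si5-C3 is lost. Inside the ring, C3-C9 and C4-C7 each rise to a double bond, while C2-C4 and C7-C9 each drop to a single bond. Now the changed group. It stands on C9 on both sides, and C9 is an atom of C3-C9 and of C7-C9, so the group sits on an atom whose bonds change. On the left-hand side, C9 is bonded directly to C3, so the group is next to the carbon carrying silicon. On the right-hand side, the carbon carrying silicon is C2, and C3 stands between it and C9.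

Reaction energies are ranked with their signs, the more negative being the lower, and not ranked at 1.0 kcal/mol or less apart; reactants and products keep the structures optimised at B3LYP-D3(BJ)/def2-SVP, where their harmonic frequencies are computed as well; the level B3LYP-D3(BJ)/def2-SVP and the gas phase are common to the four reaction energies; either member's reaction energy is a difference between the reactant and the product, each at its lowest located minimum: right-hand side less left-hand side; free energy is meant at 298.15 K, with each molecule as an ideal gas at 1 atm.

For the reaction energy in electronic energy the calculation returns -0.1 kcal/mol for the methyl member and 1.9 kcal/mol for the 2-furyl member; the methyl member's reaction energy is the lower of the two, by 2.0 kcal/mol.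

The reaction energies in free energy are -0.7 kcal/mol (the methyl member) and 1.2 kcal/mol (the 2-furyl member); the methyl member's reaction energy is the lower of the two, by 1.9 kcal/mol.

Run the 2-furyl member's reaction forwards and the methyl member's backwards, on paper: the energy of that exchange is the 2-furyl member's reaction energy less the methyl member's.

The shifts from electronic energy to free energy are -0.6 kcal/mol (the methyl member) and -0.7 kcal/mol (the 2-furyl member); with its sign, the difference is +2.0 kcal/mol before and +1.9 kcal/mol after the change, 0.1 kcal/mol apart.

For this class the count runs over 127 pairs, which draw on 106 reactions: one reaction energy shifts by 0.3 kcal/mol and a pair's difference by 0.4 kcal/mol (median sizes); in eight pairs out of ten the difference changes by 0.7 kcal/mol at most; a lower member can be named in electronic energy in 108 pairs: in free energy the same member is lower in 98, the other in none, and the call is too close in 10; that count includes this pair.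

If a further pair from the class is to be judged, the difference in electronic energy is kept as the estimate in free energy, with 0.7 kcal/mol either way covering eight cases out of ten; the ranking is kept in 98 of 108 ranked pairs; in this class one reaction energy alone shifts no more than a difference changes: 0.3 kcal/mol against 0.4 kcal/mol in the median; what is measured is the change of the kind of energy, not the error of the harmonic treatment.

Carried over unchanged, this pair's difference would be off by 0.1 kcal/mol, within the 0.7 kcal/mol allowed; the ranking is the same both times: the methyl member lies lower in electronic energy and in free energy.

How often such an estimate holds was counted on some computed cases of the class; for further cases it may hold less often.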